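The drawing is `O=[C:9]1[CH:1]=[C:4](OC(F)(F)F)[CH2:8]1>>O=[C:9]=[CH:1][C:4](OC(F)(F)F)=[CH2:8]`. On the left stands a four-membered ring of four carbons. C9 carries the carbonyl oxygen, C1 is the ring carbon next to it with one hydrogen, C4 carries the trifluoromethoxy group, and C8 is a methylene bonded to both C4 and C9. The trifluoromethoxy group therefore stands on a reacting atom, right beside the methylene. On the right the ring is gone: C9-C8 breaks, C9-C1 rises to a double bond, C4-C8 rises to a double bond, and C1-C4 drops to a single bond. The carbonyl oxygen stays on C9, and the trifluoromethoxy group stays on C4, which now carries a methylene end.

As drawn, from left to right, this step is an electrocyclic ring opening of a cyclobutenone to a vinylketene.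

A barrier on a page is a barrier at some level, and that is what I check before I use one. How high is the climb from the ring to the saddle point? How far does that number differ from one level to the next?

The saddle point and the minima on both sides were optimised at B3LYP-D3(BJ)/def2-SVP, and the other two levels, B3LYP/6-31G(d) and M06-2X/def2-TZVP, are single points on those geometries. The setting, unless another is named: electronic energy, B3LYP-D3(BJ)/def2-SVP, the gas phase, with a barrier measured from the reactant at its lowest located minimum.

The differences come before the barriers themselves. Take B3LYP/6-31G(d) first. With B3LYP-D3(BJ)/def2-SVP as the reference, B3LYP/6-31G(d)//B3LYP-D3(BJ)/def2-SVP gives a barrier, counted from the reactant at its lowest located minimum, that is 1.2 kcal/mol higher, in electronic energy in the gas phase. Next comes M06-2X/def2-TZVP. With B3LYP-D3(BJ)/def2-SVP as the reference, M06-2X/def2-TZVP//B3LYP-D3(BJ)/def2-SVP gives a barrier, counted from the reactant at its lowest located minimum, that is 3.0 kcal/mol higher, in electronic energy in the gas phase.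

Now the barriers themselves, with the reference in front and the other two in the same order. On the geometries optimised at B3LYP-D3(BJ)/def2-SVP, the saddle point's and those of the minima on both sides, the barrier in electronic energy above the reactant at its lowest located minimum in the gas phase comes to 22.6 kcal/mol at B3LYP-D3(BJ)/def2-SVP, 23.8 kcal/mol at B3LYP/6-31G(d) and 25.6 kcal/mol at M06-2X/def2-TZVP.

That leaves the two ends of the step, the ring on one side and the open chain on the other. Between them the calculation has a -2.6 kcal/mol reaction energy in electronic energy between the reactant and the product, each at its lowest located minimum at B3LYP-D3(BJ)/def2-SVP in the gas phase. Alongside it stands a 0.0 kcal/mol reaction energy in electronic energy between the reactant and the product, each at its lowest located minimum at B3LYP/6-31G(d)//B3LYP-D3(BJ)/def2-SVP in the gas phase. The third entry is a -2.0 kcal/mol reaction energy in electronic energy between the reactant and the product, each at its lowest located minimum at M06-2X/def2-TZVP//B3LYP-D3(BJ)/def2-SVP in the gas phase.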